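Let us start with what is drawn on the board. The diene `C/[CH:3]=[CH:6]/[CH:8]=[CH:9]/C` carries a methyl group on each of its terminal carbons, C3 and C9, and the inner pair C6 and C8 bear only hydrogen. The other molecule, `[CH2:1]=[CH:5]C(=O)OC`, has the methyl ester group on C5, and C1 is an unsubstituted methylene end. With labels the whole step is `C/[CH:3]=[CH:6]/[CH:8]=[CH:9]/C.COC(=O)[CH:5]=[CH2:1]>>COC(=O)[C@@H:5]1[C@@H:9](C)[CH:8]=[CH:6][C@@H:3](C)[CH2:1]1`.

Which bonds have to change? Two new bonds are needed. C3-C1 forms, and C9-C5 forms, so the methylene end joins one methyl-bearing terminus and the ester-bearing carbon joins the other. Inside the diene, C3-C6 drops to a single bond and C8-C9 drops to a single bond, while C6-C8 rises to a double bond. C1-C5 drops to a single bond as well. At the saddle point the reacting atoms form a ring of six atoms, and the arrangement we are looking at is the exo one. The product `COC(=O)[C@H:5]1[CH2:1][C@H:3](C)[CH:6]=[CH:8][C@@H:9]1C` has three stereocentres, at C3, C5 and C9.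

The geometries come from B3LYP-D3(BJ)/def2-SVP. We then ask two things. How high is the barrier there? And how high does it come out when other functionals and another basis set are applied to this step?

A word on conventions before any energy goes on the board: what follows is electronic energy at B3LYP-D3(BJ)/def2-SVP in the gas phase wherever nothing else is named, with each barrier counted from the separated molecules. For the climb to the saddle point the calculation gives a barrier of 9.6 kcal/mol in electronic energy above the separated molecules at B3LYP-D3(BJ)/def2-SVP in the gas phase.

Now we walk through the other levels, one functional at a time. Leaving off the correction term, we get a barrier of 20.6 kcal/mol in electronic energy above the separated molecules at B3LYP/def2-SVP//B3LYP-D3(BJ)/def2-SVP in the gas phase. Keeping it and changing the basis set, the calculation gives a barrier of 13.8 kcal/mol in electronic energy above the separated molecules at B3LYP-D3(BJ)/def2-TZVP//B3LYP-D3(BJ)/def2-SVP in the gas phase. With the next functional we find a barrier of 12.7 kcal/mol in electronic energy above the separated molecules at M06-2X/def2-SVP//B3LYP-D3(BJ)/def2-SVP in the gas phase, and then a barrier of 15.8 kcal/mol in electronic energy above the separated molecules at M06-2X/def2-TZVP//B3LYP-D3(BJ)/def2-SVP in the gas phase. The remaining functional gives a barrier of 13.6 kcal/mol in electronic energy above the separated molecules at ωB97X-D/def2-SVP//B3LYP-D3(BJ)/def2-SVP in the gas phase.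

Next to these we write the shifts, in the same order. By the calculation, going from B3LYP-D3(BJ)/def2-SVP to B3LYP/def2-SVP//B3LYP-D3(BJ)/def2-SVP, in electronic energy in the gas phase, raises the barrier, counted from the separated molecules, by 11.0 kcal/mol. Then, going from B3LYP-D3(BJ)/def2-SVP to B3LYP-D3(BJ)/def2-TZVP//B3LYP-D3(BJ)/def2-SVP, in electronic energy in the gas phase, raises the barrier, counted from the separated molecules, by 4.2 kcal/mol. For the next functional, going from B3LYP-D3(BJ)/def2-SVP to M06-2X/def2-SVP//B3LYP-D3(BJ)/def2-SVP, in electronic energy in the gas phase, raises the barrier, counted from the separated molecules, by 3.1 kcal/mol. With its other basis set, going from B3LYP-D3(BJ)/def2-SVP to M06-2X/def2-TZVP//B3LYP-D3(BJ)/def2-SVP, in electronic energy in the gas phase, raises the barrier, counted from the separated molecules, by 6.2 kcal/mol. And to close the column, going from B3LYP-D3(BJ)/def2-SVP to ωB97X-D/def2-SVP//B3LYP-D3(BJ)/def2-SVP, in electronic energy in the gas phase, raises the barrier, counted from the separated molecules, by 4.0 kcal/mol.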